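Notes to self on one four-centre step. The forecaster could see the two reactants, `C/[CH:6]=[CH:9]\O` and `C=[C:7](C)[NH2:4]`, the product `C=[C:7](C)[CH:6](C)[CH:9](O)[NH2:4]`, and the bonds that change. It could see no geometry, no energy and no bond order from any calculation.

What the drawings say. C6 and C9 are the two ends of the double bond of one reactant, and C9 carries the hydroxyl group. In the other reactant C7 carries the amino nitrogen N4, a methyl group and a methylene group. Going to the product, C7-C6 forms, N4-C9 forms and C7-N4 breaks. The four reacting atoms make a ring of four at the saddle point. The methylene double bond at C7 is drawn in the reactant and in the product alike.

Now the forecast. The forecaster reasoned that a four-membered cyclic transition state is geometrically and orbitally awkward, so that the barrier should be costly. It reasoned that the hydroxyl group on C9 would polarise the double bond, so that C6 would act as the nucleophile toward C7. In the forecaster's view C9 would then be the carbon that takes up the nitrogen lone pair. The forecaster thought that the amino group conjugates with the methylene double bond, and that this would make C7-N4 expensive to stretch. The forecaster argued that bond making at C6 and bond breaking at N4 should go hand in hand in so small a ring. From this it expected a balanced picture, with C7-C6 still long and C7-N4 clearly stretched. The forecaster concluded that the transition state would be central.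

Next, what the calculation gives, geometry before energy. The saddle point shows lengths of 2.06 Å for C7-C6 and 1.61 Å for N4-C9 and 1.52 Å for C7-N4 at the transition state. Of the two bonds to nitrogen, N4-C9 at the transition state, 1.61 Å, is longer than C7-N4, 1.52 Å.

For anything beyond distances I need a convention: the bond orders are of Wiberg's kind, in the IAO basis and the charges are IAO charges, at B3LYP-D3(BJ)/def2-SVP on the data set's geometries. On how far each bond has come: C7-C6 has made 44% of its change in bond order at the transition state, and N4-C9 has made 74% of its change in bond order. For the breaking bond, C7-N4 has made 23% of its change in bond order. So the breaking of C7-N4 lags behind the making of C7-C6, whereas the forecaster expected the two to go hand in hand. The calculation also gives a C9-C6 bond order of 1.08. Over the whole set, on average the three forming and breaking bonds stand at 47% of their change in bond order. The calculation puts a synchronicity of 0.72 at the transition state beside that. The charges in the ring are worth writing down: the calculation gives C6 with a charge of -0.34 e at the transition state and C9 with a charge of 0.19 e.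

Now the energies, and the convention for them: unless something else is named, an energy here is an electronic energy at B3LYP-D3/TZVP in the gas phase, and a barrier is counted from the separate reactants, each as the data set optimised it on its own. The RGD1 data set gives the energies, at B3LYP-D3/TZVP; ours, on the set's geometries, are the bond orders and charges, at B3LYP-D3(BJ)/def2-SVP; the set assigned the saddle point to this reaction with a trained classifier, and it reports no path followed from it at a DFT level. The calculation gives a barrier of 60.8 kcal/mol in electronic energy at B3LYP-D3/TZVP in the gas phase (above the separate reactants, each as the data set optimised it on its own). For the two sides it gives a reaction energy in electronic energy at B3LYP-D3/TZVP in the gas phase (between the molecules of the two sides, each as the data set optimised it on its own) that comes to -16.9 kcal/mol. For the back reaction it gives a reverse barrier in electronic energy at B3LYP-D3/TZVP in the gas phase (above the product as the data set optimised it on its own) that comes to 77.6 kcal/mol.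

Verdicts, item by item. On the position of the transition state: the blind forecast that the transition state would be central holds: this is a central transition state. On the forming carbon-carbon bond: the blind forecast of 2.18 Å for C7-C6 at the transition state came out 0.12 Å too long, which counts as a hit. On the breaking carbon-nitrogen bond: the forecast of 1.95 Å for C7-N4 came out 0.43 Å too long. On the barrier: the blind forecast of 42.0 kcal/mol for the barrier in electronic energy at B3LYP-D3/TZVP in the gas phase (above the separate reactants, each as the data set optimised it on its own) came out 18.8 kcal/mol too low.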